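`Br[C:9]#[N+:3][O-:7].CO/[CH:2]=[CH:8]\C`

The ring comes first. At the saddle point the reacting atoms form a ring of five: C9, N3 and O7 from one molecule, C8 and C2 from the other. I write the whole step down as `Br[C:9]#[N+:3][O-:7].CO/[CH:2]=[CH:8]\C>>CO[C@@H:2]1[C:9](Br)=[N:3][O:7][C@@H:8]1C`.

I take the partners one at a time. `Br[C:9]#[N+:3][O-:7]` is a chain of three reacting atoms. C9 carries the bromine, N3 has the positive formal charge, O7 the negative one. `CO/[CH:2]=[CH:8]\C` is an alkene. C2 carries the methoxy group. C8 carries the methyl group.

Now the bonds. C9-C2 forms. O7-C8 forms. That closes the ring. C9-N3 is drawn triple in the reactant and double in `CO[C@@H:2]1[C:9](Br)=[N:3][O:7][C@@H:8]1C`. C2-C8 drops to a single bond. The product as drawn is a five-membered heterocycle, with the bromine still on C9.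

The bookkeeping is done. How high is the saddle point above the two free molecules? Which number do I get when I keep the structures and change only the level? I need a convention before any energy: barriers are counted from the separated molecules; unless something else is named they are given in electronic energy, in the gas phase, at B3LYP-D3(BJ)/def2-SVP.

I begin with the level that found the structures. For the climb the calculation gives a barrier of 7.5 kcal/mol in electronic energy above the separated molecules at B3LYP-D3(BJ)/def2-SVP in the gas phase. For the whole step it gives a -48.3 kcal/mol reaction energy in electronic energy between the separate, relaxed molecules of the two sides at B3LYP-D3(BJ)/def2-SVP in the gas phase.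

From here on I keep the optimised structures as they are. I go through the names one after another. The result is a barrier of 14.3 kcal/mol in electronic energy above the separated molecules at B3LYP/def2-SVP//B3LYP-D3(BJ)/def2-SVP in the gas phase. As for the shift, set against B3LYP-D3(BJ)/def2-SVP, B3LYP/def2-SVP//B3LYP-D3(BJ)/def2-SVP raises the barrier, counted from the separated molecules, by 6.8 kcal/mol, both in electronic energy in the gas phase.

I move on to the next name. Here I find a barrier of 11.0 kcal/mol in electronic energy above the separated molecules at B3LYP/6-31G(d)//B3LYP-D3(BJ)/def2-SVP in the gas phase. In this case, set against B3LYP-D3(BJ)/def2-SVP, B3LYP/6-31G(d)//B3LYP-D3(BJ)/def2-SVP raises the barrier, counted from the separated molecules, by 3.5 kcal/mol, both in electronic energy in the gas phase.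

Then a second family of names, taken one basis set after another. To begin, set against B3LYP-D3(BJ)/def2-SVP, PBE0-D3(BJ)/def2-SVP//B3LYP-D3(BJ)/def2-SVP raises the barrier, counted from the separated molecules, by 1.4 kcal/mol, both in electronic energy in the gas phase. After that, set against B3LYP-D3(BJ)/def2-SVP, PBE0-D3(BJ)/def2-TZVP//B3LYP-D3(BJ)/def2-SVP raises the barrier, counted from the separated molecules, by 2.9 kcal/mol, both in electronic energy in the gas phase.

One name remains. The computed value there is a barrier of 16.8 kcal/mol in electronic energy above the separated molecules at M06-2X/def2-TZVP//B3LYP-D3(BJ)/def2-SVP in the gas phase. Against my starting point, set against B3LYP-D3(BJ)/def2-SVP, M06-2X/def2-TZVP//B3LYP-D3(BJ)/def2-SVP raises the barrier, counted from the separated molecules, by 9.3 kcal/mol, both in electronic energy in the gas phase. Outside that comparison, ωB97M-V/def2-TZVP, which benchmarks usually find more accurate, gives this step a barrier of 13.5 kcal/mol and a reaction energy of -55.7 kcal/mol on the same geometries.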